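`C1COC([C@H:2]2[O:9][O:3][O:1][CH2:7]2)O1`

Two hydrogens sit on C7 in the reaction as drawn, and one hydrogen and a dioxolane ring sit on C2: `C1COC([C@H:2]2[O:9][O:3][O:1][CH2:7]2)O1>>[O:1]=[CH2:7].C1COC(/[CH:2]=[O+:9]\[O-:3])O1`. As drawn, from left to right, this step is a cycloreversion of a primary ozonide to a carbonyl oxide and a carbonyl compound. The reactant `C1COC([C@@H:2]2[CH2:7][O:1][O:3][O:9]2)O1` holds two five-membered rings. One, the trioxolane ring, consists of C2, O9, O3, O1 and C7; its three oxygens form an unbroken chain between the two carbons, and C2 and C7 are also bonded directly to each other. The other, the dioxolane ring, has two oxygens and three carbons, and the carbon between its two oxygens, which bears one hydrogen, is the point of attachment to C2. As drawn, C2 is a stereocentre. The product side consists of two separate molecules. One is formaldehyde, `[CH2:7]=[O:1]`, built from C7 and O1. The other is the carbonyl oxide `[O-:3]/[O+:9]=[CH:2]\C1OCCO1`, which contains the chain C2, O9, O3. Two bonds break: C2-C7 and O3-O1. No bond forms between atoms that are apart in the reactant. C2-O9 rises to a double bond, and O1-C7 rises to a double bond. In the carbonyl oxide, O9 bears a formal positive charge and O3 a formal negative charge. Electronic energies in the gas phase are used throughout; reaction energies are differences between the separate, relaxed molecules of the two sides; the geometries come from B3LYP-D3(BJ)/def2-SVP and stay the same at both levels. From B3LYP/def2-SVP to B3LYP-D3(BJ)/def2-SVP this step's reaction energy goes from 6.8 kcal/mol to 10.5 kcal/mol; that is a shift of +3.7 kcal/mol. Over 31 counted steps of this class, the same change of level shifts the reaction energy by +4.4 kcal/mol in the median, by +3.4 kcal/mol to +5.3 kcal/mol in eight of ten; this step is among those counted and lies inside that span. For a further step of this class, its reaction energy at B3LYP/def2-SVP plus 4.4 kcal/mol stands for the one at B3LYP-D3(BJ)/def2-SVP; 1.0 kcal/mol is the margin, as far as that span reaches from the median; that margin is on the change of level alone. Applied to this step, the rule turns 6.8 kcal/mol into 11.2 kcal/mol (plus 4.4 kcal/mol); at B3LYP-D3(BJ)/def2-SVP the calculation gives 10.5 kcal/mol, 0.7 kcal/mol away, inside the margin.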